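In the reaction `[H]/N=[C:4](\[N:8]=[C:9](/C)N)[CH2:1]N>>C[C@@:9](N)([N:8]=[C:4]=N)[CH2:1]N`, the reacting carbon C1 is a methylene group that carries an amino group and is bonded to C4; C4 also bears an imine nitrogen with its hydrogen and is joined to N8, and on the far side of N8 lies C9, which bears a methyl group and an amino group. This step is classed by the bonds that change in it: a carbon-carbon bond forms, a carbon-carbon bond breaks, a carbon-nitrogen single bond becomes a double bond and a carbon-nitrogen double bond becomes a single bond; the other members are steps that start from one molecule, taken from two public data sets and computed anew, that share this pattern. Of a structure only the changing bonds, and which of them have an atom in common, decide on membership; 10 non-hydrogen atoms is the largest member's size. The reactant is an open chain whose backbone runs from C1 through C4 and N8 to C9. C9-N8 is drawn as a double bond and C4-N8 as a single bond, and C4 has its own double bond to the terminal imine nitrogen. C1-C4 breaks and C1-C9 forms, so the aminomethyl group passes from C4 to C9 across N8. C4-N8 rises to a double bond and C9-N8 drops to a single bond. At the saddle point the reacting atoms C1, C4, N8 and C9 form a ring of four atoms. The product is a carbodiimide: C4 now bears two nitrogens, N8 and the terminal one with its hydrogen, each by a double bond. C9 now bears four different groups, methyl, amino, aminomethyl and N8, and is a stereocentre drawn with one configuration. In this class one molecule passes through the saddle point; level, geometries and harmonic frequencies: B3LYP-D3(BJ)/def2-SVP, gas phase; both barriers count from the minimum at the reactant end of the path. To the electronic barrier is added the change in zero-point energy, the energy that a molecule's vibrations keep even at absolute zero. This step's barrier is 79.8 kcal/mol in electronic energy and 76.6 kcal/mol with zero-point energy: a correction of -3.2 kcal/mol. In the 139 steps counted for this class the median correction is -2.6 kcal/mol, four in five from -3.7 kcal/mol to -1.7 kcal/mol; this step's correction lies inside that range. With only the electronic barrier of a further step in hand: take off 2.6 kcal/mol, keep 1.1 kcal/mol as margin; at least four of five counted steps lay inside. On this step the rule predicts 77.2 kcal/mol, the calculation finds 76.6 kcal/mol, 0.6 kcal/mol away, inside the margin.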